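`[CH:2]#[N+:1][CH2-:7].C[C:3]#[C:9]c1cccc(Cl)c1>>C[C:3]1=[C:9](c2cccc(Cl)c2)[CH:2]=[N:1][CH2:7]1`

`C[C:2]#[N+:1][CH2-:7].C[C:3]#[C:9]c1cccc(Cl)c1>>C[C:2]1=[N:1][CH2:7][C:3](C)=[C:9]1c1cccc(Cl)c1`

Each of the two reactions drawn here, read from left to right, is a 1,3-dipolar cycloaddition of a nitrile ylide to an alkyne.

The single change between the two structures: the hydrogen member has a hydrogen on C2, and the methyl member has a methyl group there. Everything else in the drawings is shared. On the ylide, C2 is triply bonded to N1, which carries the formal plus charge, and N1 is singly bonded to C7, a methylene carbon with the formal minus charge. The alkyne partner is the same molecule in both members: C3 carries a methyl group, and C9 carries a chlorophenyl ring with the chlorine meta to the alkyne. Two bonds form in both members, C2-C9 and C7-C3, and nothing is drawn as breaking. C2 is a reacting atom, so the varied group sits directly on an atom that gains a bond. C9-C3 is triple in the alkyne and drawn double in the product. The carbon-nitrogen triple bond of the ylide is likewise drawn double in the product. Each product is a five-membered ring holding one nitrogen. Its ring atoms run C2, N1, C7, C3, C9, with C7 as the methylene carbon, and the chlorophenyl ring stays on C9.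

The barriers are told in electronic energy, in the gas phase; which barrier is the lower is said only for gaps over 1.0 kcal/mol; for either member a barrier is the height above the separated molecules; one set of geometries, from B3LYP-D3(BJ)/def2-SVP, serves both levels.

For the hydrogen member the barrier at M06-2X/def2-TZVP is 12.1 kcal/mol, for the methyl member it is 9.2 kcal/mol, a gap of 2.9 kcal/mol with the methyl member as the lower.

The barriers at ωB97M-V/def2-TZVP are 11.5 kcal/mol for the hydrogen member and 8.8 kcal/mol for the methyl member, a gap of 2.7 kcal/mol with the methyl member as the lower.

The change from M06-2X/def2-TZVP to ωB97M-V/def2-TZVP moves the hydrogen member's barrier by -0.6 kcal/mol and the methyl member's by -0.4 kcal/mol; with its sign, as the methyl member's barrier less the hydrogen member's, the gap reads -2.9 kcal/mol and then -2.7 kcal/mol: a move of 0.2 kcal/mol.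

With 173 pairs of 185 reactions of this class counted, a barrier's move has a median size of 0.4 kcal/mol, a gap's move one of 0.2 kcal/mol, and eight of ten gaps move by no more than 0.3 kcal/mol; where the gap is called at M06-2X/def2-TZVP, in 101 pairs, the order holds at ωB97M-V/def2-TZVP in 97, turns in none and is too close to call in 4; this pair is among those counted.

If a further pair of this class is in question, the gap at ωB97M-V/def2-TZVP is estimated as the gap at M06-2X/def2-TZVP, plus or minus 0.3 kcal/mol in eight cases of ten; against a gap's 0.2 kcal/mol, a barrier's own median move is 0.4 kcal/mol: twice as much or more; what is counted is how the change of level carries through a pair, not the error of either level.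

Here the gap moves by 0.2 kcal/mol and so lies within the 0.3 kcal/mol that eight of ten keep; the pair's order holds: the methyl member has the lower barrier at M06-2X/def2-TZVP and at ωB97M-V/def2-TZVP.

How often such an estimate holds was counted on some computed cases of the class; for further cases it may hold less often.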